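The forecaster thought of two unsaturated stretches held in one open chain, a methoxy-capped diene at one end and a fluorinated alkene at the other. The step, with labels on the reacting atoms, is `CO/[CH:3]=[CH:6]/[CH:8]=[CH:2]/COC/[CH:5]=[CH:9]/F>>CO[C@@H:3]1[CH:6]=[CH:8][C@@H:2]2COC[C@H:5]2[C@@H:9]1F`. The step drawn here, read from left to right, is an intramolecular Diels-Alder reaction.

The diene runs through C3, C6, C8 and C2. C3 carries the methoxy group, and C9 carries the fluorine at one end of the C9-C5 double bond. A tether of carbon, oxygen and carbon joins C2 to C5. Two bonds form, C3-C9 and C2-C5. C3-C9 links the methoxy-bearing carbon to the fluorine-bearing carbon, and C2-C5 links the two carbons that carry the tether. C6-C8 rises to a double bond. C3-C6, C8-C2 and C9-C5 each drop to a single bond. The product holds a six-membered carbocycle fused to a five-membered ring that contains the oxygen. The ring fusion at the transition state treated here is trans.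

The forecaster reasoned that the methoxy group on C3 would push electron density to the far end of the diene and make C2 the more nucleophilic terminus. It judged the fluorine on C9 a weak activator at best. It expected attack at the C5 end of the alkene. The forecaster concluded that this bias and the short tether would leave C2-C5 the shorter forming bond at the saddle point and C3-C9 the longer one. The forecaster inferred from that pair of lengths a transition state central along the path. The forecaster argued that the barrier would carry the cost of an essentially unactivated alkene and of a tether reaching the trans arrangement. It reasoned that the link within one molecule would spare much of the entropic cost.

The energies come next, and for them here the level is ωB97M-V/def2-TZVP//B3LYP-D3(BJ)/def2-SVP in the gas phase, energies are told in free energy (harmonic, 1 M) and a barrier is measured from the minimum at the reactant end of the path, save where something else is named. For this ring closure the calculation gives a barrier that comes to 29.7 kcal/mol above the minimum at the reactant end of the path, in free energy (harmonic, 1 M) at ωB97M-V/def2-TZVP//B3LYP-D3(BJ)/def2-SVP in the gas phase. The blind forecast of 27.0 kcal/mol for the barrier in free energy (harmonic, 1 M) above the minimum at the reactant end of the path at ωB97M-V/def2-TZVP//B3LYP-D3(BJ)/def2-SVP in the gas phase lies 2.7 kcal/mol under the calculated value. Across the whole step the computed profile has a reaction energy that comes to -27.6 kcal/mol between the minima at the two ends of the path, in free energy (harmonic, 1 M) at ωB97M-V/def2-TZVP//B3LYP-D3(BJ)/def2-SVP in the gas phase. The path runs in one stage.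

Now the saddle point itself. The methoxy-bearing carbon meets the fluorine-bearing carbon at a C3-C9 distance of 2.28 Å at the transition state. The forecast of 2.40 Å for C3-C9 is 0.12 Å longer than the calculated value and counts as a hit. At the other end of the diene the optimised structure has a C2-C5 distance of 2.13 Å. The forecast of 2.12 Å for C2-C5 is 0.01 Å shorter than the calculated value and counts as a hit. For scale, the bonds of the product have a C3-C9 distance of 1.56 Å at the product end of the path and a C2-C5 distance of 1.53 Å.

Distances give one measure of the saddle point, and the electron distribution gives a second. For that second measure, the bond orders are of Wiberg's kind, in the IAO basis and the charges are IAO charges, at B3LYP-D3(BJ)/def2-SVP. The two forming bonds stand with C3-C9 with a bond order of 0.32 at the transition state and C2-C5 with a bond order of 0.38. The central bond of the diene shows C6-C8 with a bond order of 1.40. The two outer bonds of the diene show C3-C6 with a bond order of 1.41 and C8-C2 with a bond order of 1.43. On the alkene side stands C9-C5 with a bond order of 1.45.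

How far along the path does this structure lie? C3-C9 has made 34% of its change in bond order, and C2-C5 has made 39% of its change in bond order. On average the two forming bonds stand at 37% of their change in bond order, with a synchronicity of 0.93 at the transition state. The blind forecast that the transition state would be central does not hold: the transition state is early.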